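On seeing `C/[N+:9]([CH2-:8])=[CH:1]\[C:7](C)=O.C[Se][CH:3]=[CH2:5]>>C[Se][C@H:3]1[C@H:1]([C:7](C)=O)[N:9](C)[CH2:8][CH2:5]1`, the forecaster thought of the bare carbon C8 as the seat of the negative charge. As drawn, from left to right, this step is a 1,3-dipolar cycloaddition of an azomethine ylide to an alkene. Partner A is `[CH2-:8]/[N+:9](C)=[CH:1]/[C:7](C)=O`, which bears C1, C7, C8 and N9, and partner B is `[CH2:5]=[CH:3][Se]C`, which bears C3 and C5.

What can be read off the drawing alone? C1 carries the acetyl group and is doubly bonded to N9, while C8 carries hydrogens alone and is bonded to the same nitrogen. On the other partner, C3 carries the methylseleno group and C5 is the unsubstituted end of the double bond. Two bonds form, C1-C3 and C8-C5. The drawn product holds a five-membered ring with one nitrogen in it.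

What would somebody without a computer make of this? The forecaster reasoned that the acetyl group would pull density away from C1. It reasoned that the highest occupied orbital of the ylide should therefore be largest on C8. The forecaster argued that selenium should stabilise negative charge building up on C3. C8-C5 should then be the advanced bond at the transition state, and C1-C3 should stay stretched behind it. The forecaster judged both lengths to be still long at that point, and it concluded that the transition state should come early on the path. The forecaster judged the ylide to be only partly stabilised and the alkene to be neither strongly activated nor strongly deactivated. From that the forecaster inferred a figure for the barrier above the complex.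

Now to what has to be known. Before any length means anything, one has to know what kind of path this is: a single passage over one saddle point, or a stop at an intermediate on the way. The path runs in one stage, and the transition state has a single imaginary frequency of 345i cm-1.

The next thing to ask is how far apart the atoms stand that have to meet at that saddle point, and the unsubstituted end of the ylide is the place to begin. The optimised structure has C8-C5 at 2.18 Å at the transition state. The forecast of 2.15 Å for C8-C5 came out 0.03 Å too short, which counts as a hit. The other forming bond comes out in the calculation as C1-C3 at 2.64 Å. The forecast of 2.45 Å for C1-C3 came out 0.19 Å too short. For scale, the path ends with C1-C3 at 1.55 Å at the product end of the path and C8-C5 at 1.55 Å.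

Distances are one measure, and a second is wanted. By bond order is meant the Wiberg bond order in the IAO basis, by charge the IAO charge, at B3LYP-D3(BJ)/def2-SVP. The saddle point shows C1-C3 with a bond order of 0.20 at the transition state and C8-C5 with a bond order of 0.38. And the bonds present from the start? The transition state has C3-C5 with a bond order of 1.58, C1-C7 with a bond order of 1.19 and C8-N9 with a bond order of 1.34. What does the motion across the saddle point consist of? Of the stretching of the two forming bonds in the imaginary mode, C8-C5 makes up 81%. How much charge has passed between the partners by then? Partner A has given up 0.04 e of charge at the transition state, and partner B has taken up 0.04 e of charge at the transition state. How far have the forming bonds come? C1-C3 stands at 21% of its change in bond order at the transition state, and C8-C5 stands at 38% of its change in bond order. The two forming bonds have made 30% of their change in bond order on average. The blind forecast that the transition state would be early holds: this is an early transition state.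

So far this has all been geometry. Energy is the next thing to ask about, and its terms have to be fixed before any figure can mean anything. Unless the sentence names something else, read every energy as electronic energy at ωB97M-V/def2-TZVP on geometries from B3LYP-D3(BJ)/def2-SVP in the gas phase and every barrier as measured from the complex of the two partners.

Reaching the saddle point means bending each partner out of its relaxed shape, and that has a price. What is it? The calculation asks 8.6 kcal/mol of electronic energy to distort partner A into its transition-state shape at B3LYP-D3(BJ)/def2-SVP in the gas phase. Partner B needs 7.1 kcal/mol of electronic energy to distort partner B into its transition-state shape at B3LYP-D3(BJ)/def2-SVP in the gas phase. And what is recovered once the bent partners meet? Between them the calculation finds an electronic interaction energy of -16.0 kcal/mol between the two distorted partners at the transition state at B3LYP-D3(BJ)/def2-SVP in the gas phase. How much energy lies between the two ends of the path? The step as a whole comes with a -52.1 kcal/mol reaction energy in electronic energy between the minima at the two ends of the path at ωB97M-V/def2-TZVP//B3LYP-D3(BJ)/def2-SVP in the gas phase.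

One question remains: how high is the climb from the complex? The calculation arrives at a 9.4 kcal/mol barrier in electronic energy above the complex of the two partners at ωB97M-V/def2-TZVP//B3LYP-D3(BJ)/def2-SVP in the gas phase. The blind forecast of 11.0 kcal/mol for the barrier in electronic energy above the complex of the two partners at ωB97M-V/def2-TZVP//B3LYP-D3(BJ)/def2-SVP in the gas phase came out 1.6 kcal/mol too high, which counts as a hit.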